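In `C[N:4]([C:1](=O)[O:8]N)[CH3:2]>>C[N:4]=[C:1]=O.N[O:8][CH3:2]`, C2-O8 has to be made and C2-N4 and C1-O8 have to be broken: how high is the barrier of this step, and what allowance belongs to it within its class? By its class are meant the steps of two public data sets, computed anew, that share its pattern of bonds formed, broken and changed in order between the same elements. The reactant `C[N:4]([CH3:2])[C:1](=O)[O:8]N` is a single open chain with the carbonyl carbon C1 at its centre. As drawn, C1 carries three neighbours: a doubly bonded oxygen, the nitrogen N4 and the oxygen O8. Besides C1, N4 bears two methyl groups. The carbon of one of them is C2, and the other methyl group stays unlabelled and takes part in none of the bonds that change. O8 links C1 to a terminal amino group, whose nitrogen bears two hydrogens. The molecule has no ring and no formal charge. Four atoms carry all the changes, and as drawn they lie in a chain that runs from C2 through N4 and C1 to O8. The new bond C2-O8 joins the two ends of that chain. At the saddle point the reacting atoms C2, N4, C1 and O8 form a ring of four atoms. N4-C1 rises to a double bond. The one reactant gives two product molecules. The first is methyl isocyanate, `C[N:4]=[C:1]=O`, in which C1 now bears a double bond to N4 beside its double bond to oxygen, and N4 bears the unlabelled methyl group as its only other neighbour. The second is methoxyamine, `[CH3:2][O:8]N`, in which O8 now bears the methyl carbon C2 beside the amino group. On geometries from B3LYP-D3(BJ)/def2-SVP throughout: electronic energies in the gas phase, with barriers from the minimum at the reactant end of the path. The barrier of this step: 87.6 kcal/mol at B3LYP/def2-SVP; 87.3 kcal/mol at B3LYP-D3(BJ)/def2-SVP; the move, -0.3 kcal/mol. Among the 143 steps of its class computed alike the median move is -0.3 kcal/mol; between -1.0 kcal/mol and +0.3 kcal/mol lie eight of ten: this step lies inside that span. Between B3LYP/def2-SVP and B3LYP-D3(BJ)/def2-SVP the class's median move is small, -0.3 kcal/mol: on a next step of this class computed alike it is the allowance that counts: 0.7 kcal/mol around the barrier at B3LYP/def2-SVP with the median added, as in eight of ten or more of these steps. For this step the sum is 87.3 kcal/mol and the barrier at B3LYP-D3(BJ)/def2-SVP 87.3 kcal/mol: 0.0 kcal/mol apart, within the allowance; taken as it is, the barrier at B3LYP/def2-SVP misses that at B3LYP-D3(BJ)/def2-SVP by 0.3 kcal/mol; this step is itself among the 143 steps counted.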